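`Cl[C:9]#[N+:2][O-:1].COC[C:7](C(=O)OC)=[CH2:6]`

Student: If a paper quotes a barrier for this cycloaddition, how far does the number depend on the level it was taken at?

Tutor: Start with the ring of atoms in which the bonds change. At the saddle point the reacting atoms O1, N2, C9, C7 and C6 form a ring of five atoms. Three of them come from `Cl[C:9]#[N+:2][O-:1]`, where C9 carries the chlorine and O1 the formal negative charge. The other two are the alkene carbons of `COC[C:7](C(=O)OC)=[CH2:6]`: C6 is the methylene end, and C7 bears both the ester group and the methoxymethyl group. Read the product `COC[C@@:7]1(C(=O)OC)[C:9](Cl)=[N:2][O:1][CH2:6]1` against these. C9-C7 forms, and O1-C6 forms. C9-N2 drops to a double bond, and C7-C6 drops to a single bond. So the chlorine-bearing carbon ends up next to the quaternary carbon, and the oxygen sits on the methylene group.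

The saddle point and the minima on both sides were optimised at B3LYP-D3(BJ)/def2-SVP in the gas phase. Every other level here is a single point on those structures. What does a change of level do to the barrier of this step, and by how much?

Before any energy, the convention: barriers are counted from the separated molecules; unless something else is named they are given in electronic energy, in the gas phase, at B3LYP-D3(BJ)/def2-SVP.

Take the shifts before the barriers. Keeping the name of the method and changing the basis set, going from B3LYP-D3(BJ)/def2-SVP to B3LYP-D3(BJ)/def2-TZVP//B3LYP-D3(BJ)/def2-SVP, in electronic energy in the gas phase, raises the barrier, counted from the separated molecules, by 2.9 kcal/mol. For the remaining level, going from B3LYP-D3(BJ)/def2-SVP to M06-2X/6-31G(d)//B3LYP-D3(BJ)/def2-SVP, in electronic energy in the gas phase, raises the barrier, counted from the separated molecules, by 4.0 kcal/mol.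

Now the barriers themselves, in the same order of levels. For the geometry's own level the calculation finds a 3.9 kcal/mol barrier in electronic energy above the separated molecules at B3LYP-D3(BJ)/def2-SVP in the gas phase. The next level has a 6.9 kcal/mol barrier in electronic energy above the separated molecules at B3LYP-D3(BJ)/def2-TZVP//B3LYP-D3(BJ)/def2-SVP in the gas phase. The remaining single point comes out as an 8.0 kcal/mol barrier in electronic energy above the separated molecules at M06-2X/6-31G(d)//B3LYP-D3(BJ)/def2-SVP in the gas phase.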